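How high is the barrier to turning about the ring-to-ring bond in this pair of molecules? I'll start with the drawings and leave the energies for later. Case A is `c12/C(=[CH:2]/[c:6]3cc[c:5](CO)[n:1]3-[c:4]3[c:7](C)ccc[cH:3]3)OC(c2c([nH]c(C)c1)=O)=O`, and its moving part is the bond N1-C4, which ties a pyrrole ring through its nitrogen to a benzene ring. Case B is `c1(NC(=O)[CH2:19][n:15]2nn[c:18](-[c:16]3ccnc[cH:9]3)[c:14]2-[c:11]2[cH:10]ccc[c:17]2[CH3:12])ccc(-c2ccccc2)cn1`, and its moving part is the bond C11-C14, which ties a benzene ring to a triazole ring at a carbon. What they share is the basic layout: a benzene ring sitting on a five-membered aromatic ring, with the bond between them as the axis. In each the step is a rotation around the bond between two aromatic rings, by way of the flat form. What differs at that axis is the atom on the five-membered side, nitrogen N1 in case A and carbon C14 in case B, and the ring itself, a pyrrole against a triazole. Both geometries and energies were taken from a neural network potential, OrbMol v2. Case A comes first, and I start by reading the neighbourhood of the axis off the drawing. Of the four atoms beside the axis of case A, C6 bears an alkene or imine carbon, C5 bears a methylene carbon, C7 bears a methyl group and C3 bears a hydrogen. On the pyrrole side, the alkene carbon leads out to the fused lactone and pyridone system, and the methylene carbon carries a hydroxyl group. At the saddle point C6 of case A faces C3 and C5 faces C7. The twist of one ring against the other of case A goes from about 80° in the form it leaves to 9° at the transition state and to about 85° in the form it reaches. Where C6 of case A passes C3, H2···H3 closes to 2.06 Å at the saddle point. The zero is the starting minimum, with gas-phase electronic energy. This path carries a 34.9 kcal/mol barrier for case A. One starting conformer of each molecule was followed. End minus start of case A is 0.1 kcal/mol, too little to call one the lower. The potential mimics ωB97M-V in def2-TZVPD. Now case B, with the same reading of the drawing. Of the four atoms beside the axis of case B, C10 bears a hydrogen, C17 bears a methyl group, N15 bears a methylene carbon and C18 bears an aryl ring. On the triazole side, the methylene carbon sits between N15 and the amide carbonyl, and the aryl ring on C18 is a pyridine joined through C16. Going through the plane brings C17 of case B past N15 and C10 past C18. The angle between the two ring planes of case B goes from about 85° in the form it leaves to 7° at the saddle and to about 70° in the form it reaches. At the transition state, where C17 of case B meets N15, H12···H19 is down to 1.91 Å. Where C10 of case B passes C18, the nearest approach is H10···C16 at 2.17 Å. The group joined through C18-C16 of case B turns as well. At the saddle point the angle C10-C11-C14 of case B comes to 114°; it is 118° in the form it leaves and 118° in the form it reaches. Its path tops out at a saddle point 22.7 kcal/mol above the start for case B. Each molecule has one located saddle point here, and others may exist. The end of case B lies at 0.4 kcal/mol against the start, which counts as level. Case B passes over a barrier 12.2 kcal/mol lower than that of case A. Look at the rest of the drawings too: a fused lactone and pyridone on case A, a phenylpyridine amide on case B. These are different molecules, so a gap in barrier need not come from the axis alone.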